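Read as drawn, the diazo compound `COC(=O)[C:9](C)=[N+:5]=[N-:3]` carries two groups on its carbon C9, an ester group and a methyl group, while the terminal nitrogen N3 bears no substituent and the central nitrogen N5 links the two. The alkyne `C[C:8]#[C:7]C(F)(F)F` has a methyl group on C8 and a trifluoromethyl group on C7. Its two ends carry different groups. The molecules must join through two new bonds, and the alkyne can meet the diazo compound in two orientations. On path 1, `COC(=O)[C:9](C)=[N+:5]=[N-:3].C[C:8]#[C:7]C(F)(F)F>>COC(=O)[C@@:9]1(C)[N:5]=[N:3][C:7](C(F)(F)F)=[C:8]1C`, C9-C8 and N3-C7 form, which places the trifluoromethyl-bearing C7 next to N3 in the ring of `COC(=O)[C@@]1(C)N=NC(C(F)(F)F)=C1C`. On path 2, `COC(=O)[C:9](C)=[N+:5]=[N-:3].C[C:8]#[C:7]C(F)(F)F>>COC(=O)[C@:9]1(C)[N:5]=[N:3][C:8](C)=[C:7]1C(F)(F)F`, C9-C7 and N3-C8 form, and C7 in `COC(=O)[C@:9]1(C)[N:5]=[N:3][C:8](C)=[C:7]1C(F)(F)F` stands next to C9, which keeps its ester and methyl groups. Each product has a ring of five atoms: C9, N5, N3, C7 and C8. In the drawing, C9-N5 drops to a single bond and the alkyne bond between C7 and C8 drops to a double bond on either path.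

The forecaster reasoned that C9 would be the nucleophilic end of the dipole and that N3 would be its electrophilic end. The forecaster thought that the trifluoromethyl group would draw electron density from the alkyne, so that a nucleophile would prefer the remote carbon C8. It reasoned that the filled orbital of the dipole and the empty orbital of the alkyne would have their largest coefficients on C9 and C8. The forecaster argued that pairing the substituted C9 with C8 would be more comfortable than pairing it with C7 and its trifluoromethyl group. The forecaster expected that path 1 would have the lower barrier.

Here the level is ωB97M-V/def2-TZVP//B3LYP-D3(BJ)/def2-SVP in the gas phase, energies are told in electronic energy and a barrier is measured from the separated molecules, save where something else is named. The blind forecast that path 1 would have the lower barrier does not hold: the barrier in electronic energy above the separated molecules at ωB97M-V/def2-TZVP//B3LYP-D3(BJ)/def2-SVP in the gas phase on path 1, 15.3 kcal/mol, and that on path 2, 15.2 kcal/mol, are about the same. As for the gap, the barrier in electronic energy above the separated molecules at ωB97M-V/def2-TZVP//B3LYP-D3(BJ)/def2-SVP in the gas phase of path 2 and that of path 1 lie 0.1 kcal/mol apart, which counts as about the same. Path 2 and path 1 lie too close to name a winner.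

The saddle points can now be set beside each other. On both paths the reacting atoms form a ring of five atoms, and the carbonyl group on C9 is s-trans, its oxygen on the side of its bond to C9 away from the double bond C9-N5. By bond order is meant the Wiberg bond order in the IAO basis, by charge the IAO charge, at B3LYP-D3(BJ)/def2-SVP. The transition state is early in both paths. The two paths are about the same in the mean share of their change in bond order that the two forming bonds have made, the charge on C9 and the synchronicity, all at the transition state.

The charges on the individual atoms remain to be read. On the alkyne carbons of path 1, the optimised structure has a charge of -0.15 e on C7 at the transition state of path 1 and a charge of 0.00 e on C8. On those of path 2, it has a charge of -0.17 e on C7 at the transition state of path 2 and a charge of 0.01 e on C8. At the terminal nitrogen, the charge on N3 at the transition state of path 1, -0.04 e, is more positive than that at the transition state of path 2, -0.07 e.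

The ring products of the two paths can be compared as well. The reaction energy in electronic energy between the separate, relaxed molecules of the two sides at ωB97M-V/def2-TZVP//B3LYP-D3(BJ)/def2-SVP in the gas phase on path 1, -50.8 kcal/mol, is higher than that on path 2, -52.4 kcal/mol. A second pair of barriers stands beside the first: the barrier in electronic energy above the separated molecules at B3LYP-D3(BJ)/def2-SVP in the gas phase on path 1, 11.8 kcal/mol, is higher than that on path 2, 10.5 kcal/mol.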